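`[C@@H]([N:6](C(c1ccc(cc1)Cl)=O)[CH:5]1[CH2:3][CH2:2][CH2:7][CH2:1][CH2:4]1)(C)C(Nc1cc(F)cc(F)c1)=O`

I start with the rings. I count a cyclohexane ring and two benzene rings, and none of them is fused to another. The cyclohexane ring hangs from the amide nitrogen N6 by its carbon C5.

`[C@@H]([N:6](C(c1ccc(cc1)Cl)=O)[CH:5]1[CH2:3][CH2:2][CH2:7][CH2:1][CH2:4]1)(C)C(Nc1cc(F)cc(F)c1)=O`

N6 carries a carbonyl group, and that carbonyl leads to a benzene ring with chlorine on the opposite side of the ring. N6 also carries a carbon with a methyl group. From that carbon a second amide leads to the benzene ring with two fluorines.

Both geometries and energies come from the neural network potential OrbMol v2.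

I look for what moves. No bond forms or breaks: this is a cyclohexane ring passing out of its chair. The moving atoms run C5-C3-C2-C7-C1-C4 and back to C5. C3 and C4 flank C5, and C7 sits across the ring from it. Only C5 holds a group; the other ring carbons hold hydrogens alone. The amide arms and both benzene rings ride along outside the moving part.

The drawing leaves questions. Where does N6 stand on C5 at the start? What shape does the ring reach? How deep is the puckering along the way? What does the trip cost?

I take them in turn. N6 on C5 is equatorial in the starting chair. The two minima are a chair and a twist-boat. At the transition state the ring's puckering amplitude comes to 0.61 Å; it is 0.59 Å in the chair and 0.80 Å in the twist-boat.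

The potential mimics ωB97M-V in def2-TZVPD.

Now I turn to the energies.

The zero is the starting minimum, in gas-phase electronic energy.

Leaving the chair, the ring crosses an 11.5 kcal/mol barrier.

The barrier rests on one initial conformer.

The end lies 5.8 kcal/mol above the start. From the twist-boat the ring faces a barrier of 5.7 kcal/mol for the way back.

This is the first leg of a ring inversion; the way on to the other chair was not computed.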